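As drawn in `CCC(=O)[N-:9][N+:6](C)=[CH2:5].C[C:1]#[C:7]CO>>CCC(=O)[N:9]1[N:6](C)[CH2:5][C:7](CO)=[C:1]1C`, the nitrogen N9 carries a formal negative charge and a propanoyl group, while its neighbour N6 carries a formal positive charge and a methyl group. N6 is double-bonded to C5, a methylene carbon with two hydrogens and no other substituent. This charge-separated molecule is neutral overall, and its reacting ends are C5 and N9. The partner is an alkyne whose triple bond joins two carbons without hydrogen: C1 bears a methyl group, and C7 bears a hydroxymethyl group, which makes the molecule a primary alcohol. Two bonds form: C5-C7 joins the methylene carbon to the alkyne carbon with the hydroxymethyl group, and N9-C1 joins the nitrogen with the propanoyl group to the alkyne carbon with the methyl group. At the same atoms, C5-N6 drops to a single bond and C7-C1 drops to a double bond. The formal charges on N6 and N9 are gone in the product. The product contains a new five-membered ring.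

30 reactions that we have computed ourselves make up a card (a summary in numbers, counted over reactions of one class) of this reaction's class: each is, as drawn, a 1,3-dipolar cycloaddition of an azomethine imine to an alkyne; without exception they pair an azomethine imine with ethyne or a disubstituted alkyne. Measured from the separated molecules, every barrier here is an electronic energy at ωB97M-V/def2-TZVP//B3LYP-D3(BJ)/def2-SVP in the gas phase. The card's barriers have a median of 11.4 kcal/mol; eight of ten lie between 8.5 kcal/mol and 13.8 kcal/mol. As an estimate for a member left out, the median of the others has a mean absolute error of 1.9 kcal/mol; for 53% of the members it lies within two kcal/mol. Without this reaction in the count the card's median, its estimate, is 11.3 kcal/mol. 14.3 kcal/mol is the barrier from this reaction's own calculation. Held against the range that eight in ten of the card's barriers fill, this barrier lies over its upper end. The estimate stands 3.0 kcal/mol too low, which is larger than the 1.9 kcal/mol that the card errs by on the mean. At the saddle point, C5-C7 measures 2.11 Å to 2.28 Å in eight of ten of the card's reactions, 2.17 Å by the card's estimate and 2.16 Å in the calculation; N9-C1 measures 2.30 Å to 2.55 Å in eight of ten of the card's reactions, 2.39 Å by the card's estimate and 2.44 Å in the calculation.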